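The problem as set: a secondary alcohol and cyclopropanone combine to an open-chain hydroxy ketone, `C[CH:9](C)O.O=[C:3]1C[CH2:7]1>>C[C:9](C)(O)[C:3](=O)C[CH3:7]`. How high is the barrier, and which of the two forming bonds, C7-H9 or C9-C3, is further along at the transition state? The convention for the answer: what follows is electronic energy at B3LYP-D3/TZVP in the gas phase wherever nothing else is named, with each barrier counted from the separate reactants, each as the data set optimised it on its own. The saddle point and the energies, at B3LYP-D3/TZVP, come from the RGD1 data set, which assigned the saddle point to this reaction with a trained classifier and reports no path followed from it at a DFT level; ours, on the data set's geometries, are the bond orders and charges, at B3LYP-D3(BJ)/def2-SVP.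

The solution begins with the drawn structures. In the alcohol `C[CH:9](C)O`, C9 carries two methyl groups, a hydroxyl group and the hydrogen H9. In the ketone `O=[C:3]1C[CH2:7]1`, the carbonyl carbon C3 sits in a ring of three carbons, and C7 is one of the two ring methylenes. In the product `C[C:9](C)(O)[C:3](=O)C[CH3:7]`, C9 is bonded to C3, the small ring is open, and C7 has become a methyl end that carries the former H9. Four bonds therefore change. C7-H9 forms and C9-C3 forms. C9-H9 breaks and C7-C3 breaks. The four reacting atoms C9, H9, C7 and C3 make up a ring of four atoms at the transition state.

How high should such a step sit? The forecaster reasoned that a four-membered exchange of this kind would be costly, since the bond from carbon to hydrogen would have to stretch a good deal before the hydrogen could bridge to another carbon. It thought that opening the three-membered ring should be cheap and that the product should be much more stable than the reactants. The forecaster argued that the substituents on the carbinol carbon would make the leaving hydrogen hydride-like. With no catalyst and no polar medium to help, the forecaster concluded that the barrier should remain large.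

The calculation gives a barrier of 43.8 kcal/mol in electronic energy at B3LYP-D3/TZVP in the gas phase (above the separate reactants, each as the data set optimised it on its own). On the height of the step: the blind forecast of 48.0 kcal/mol for the barrier in electronic energy at B3LYP-D3/TZVP in the gas phase (above the separate reactants, each as the data set optimised it on its own) came out 4.2 kcal/mol too high. For the balance between the two sides the calculation gives a reaction energy of -50.6 kcal/mol in electronic energy at B3LYP-D3/TZVP in the gas phase (between the molecules of the two sides, each as the data set optimised it on its own). The way back then faces a 94.3 kcal/mol reverse barrier in electronic energy at B3LYP-D3/TZVP in the gas phase (above the product as the data set optimised it on its own).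

What does the saddle point look like? The forecaster expected the ring bond to be stretched but not wholly severed. It reasoned that the new carbon-carbon bond would be long as well, since the tertiary carbon should approach the carbonyl carbon late.

The calculated geometry has C7-H9 at 1.29 Å and C9-C3 at 2.62 Å and C9-H9 at 1.50 Å and C7-C3 at 2.63 Å at the transition state. On the new carbon-carbon contact: the forecast of 2.20 Å for C9-C3 came out 0.42 Å too short. On the opening ring bond: the forecast of 2.05 Å for C7-C3 came out 0.58 Å too short.

Distances alone do not say how far each bond has changed, and for that the bond orders are needed; by bond order is meant the Wiberg bond order in the IAO basis, by charge the IAO charge, at B3LYP-D3(BJ)/def2-SVP on the data set's geometries. On the two forming bonds: the bond order of C7-H9 at the transition state, 0.54, is larger than that of C9-C3, 0.21. As shares of the whole change, C7-H9 has made 56% of its change in bond order at the transition state, and C9-C3 has made 23% of its change in bond order. On the breaking side, C7-C3 has made 80% of its change in bond order, and C9-H9 has made 59% of its change in bond order. Where does the electron density collect? The calculation puts a charge of -0.38 e on C7, next to a charge of 0.18 e on C3. Over all four bonds, the four forming and breaking bonds have made 55% of their change in bond order on average, and the saddle point is central.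

The answer: a barrier of 43.8 kcal/mol in electronic energy at B3LYP-D3/TZVP in the gas phase (above the separate reactants, each as the data set optimised it on its own); C7-H9 further along than C9-C3 at the transition state.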